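`C[CH2:1][CH:7](N)[O:6][CH:8]=O`

Notes on this one: an amino group, an ethyl group attached through its methylene carbon C1, and the ester oxygen O6 all sit on C7, and O6 carries the formyl carbon C8: `C[CH2:1][CH:7](N)[O:6][CH:8]=O>>N[CH:7]=[O:6].C[CH2:1][CH:8]=O`. A class here gathers steps in which the same bonds change; in this step a carbon-carbon bond forms, a carbon-carbon bond breaks, a carbon-oxygen bond breaks and a carbon-oxygen single bond becomes a double bond; its fellow members are steps that start from one molecule, from two public data sets, recomputed here. In the steps of one class the same bonds change and the same ones share an atom; the members have at most 10 non-hydrogen atoms. The reactant is a formate ester. Besides those three groups, C7 holds one hydrogen. C8 holds one hydrogen, a carbonyl oxygen and O6. C1 holds two hydrogens and the terminal methyl group. One molecule comes apart into two. The ethyl group passes from C7 to C8: C1-C8 forms and C7-C1 breaks. C8-O6 breaks, and that ends the ester link. C7-O6 rises to a double bond. At the saddle point the reacting atoms C1, C7, O6 and C8 form a ring of four atoms. The two products are formamide and propanal. In formamide C7 bears the amino group, its hydrogen and the new carbonyl oxygen O6; in propanal C8 bears the ethyl group through the new bond to C1, beside its hydrogen and carbonyl oxygen. Barriers from the minimum at the reactant end of the path, in electronic energy, in the gas phase, on geometries optimised at B3LYP-D3(BJ)/def2-SVP. Between B3LYP-D3(BJ)/def2-SVP and ωB97M-V/def2-TZVP this step's barrier moves by +3.2 kcal/mol: from 71.6 kcal/mol to 74.8 kcal/mol. The class's own record, 107 steps computed alike: a median move of +3.0 kcal/mol, eight of ten from +0.7 kcal/mol to +5.0 kcal/mol: this step lies inside that span. To estimate the barrier at ωB97M-V/def2-TZVP of a next step computed alike, take its barrier at B3LYP-D3(BJ)/def2-SVP, add the median of the class and keep 2.3 kcal/mol as allowance; eight of ten or more of the counted steps lay inside. If nothing is added, this step's barrier at B3LYP-D3(BJ)/def2-SVP is 3.2 kcal/mol off the one at ωB97M-V/def2-TZVP; once the median is added the distance is 0.2 kcal/mol (the sum: 74.6 kcal/mol): within the allowance. This step is one of the 107 steps counted.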